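Two molecules, one drawing: `CS(=O)(=O)[N:9]=[N+:2]=[N-:7].COB(OC)[C:1]#[CH:4]>>COB(OC)[c:1]1[n:9](S(C)(=O)=O)[n:2][n:7][cH:4]1`.

The forecaster thought of a single saddle point at which both new bonds would form. The step drawn here, read from left to right, is a 1,3-dipolar cycloaddition of an azide to an alkyne. Partner A is `CS(=O)(=O)[N:9]=[N+:2]=[N-:7]`, which bears N2, N7 and N9, and partner B is `[CH:4]#[C:1]B(OC)OC`, which bears C1 and C4.

I read the structures next. The azide chain runs N9, N2, N7. N9 carries the sulfonyl group. C1 carries the boron atom with its two methoxy groups, and C4 carries a hydrogen. N9-C1 forms. N7-C4 forms. The product ring holds five atoms.

I take the forecaster's reasoning one link at a time. The forecaster reasoned that the sulfonyl group on N9 would pull electron density out of the azide. It reasoned that this would lower the empty orbital of the azide and make it a good electron acceptor. The forecaster thought that N7 would carry the largest coefficient of that acceptor orbital. It argued that the boron atom on C1 would polarize the triple bond and make C4 the electron-richer end, which is mistaken: boron is a pi acceptor and leaves C4 the electron-poorer end. The forecaster concluded from that mistaken premise that N7 should reach for C4 as the best match. The forecaster expected N7-C4 to be the shorter forming bond at the saddle point and N9-C1 to be the longer one.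

The forecaster reasoned that both partners were activated, so the electronic part of the barrier should stay moderate. It reasoned that bringing two molecules together would cost entropy at room temperature. The free-energy barrier should come out above the electronic one on that account. The forecaster argued that two new sigma bonds would make the step strongly exergonic. So the saddle point should lie early, with long forming bonds and fragments close to the reactants.

That is the forecast, and I now turn to the calculation. I need the ground for every energy: what follows is free energy (low modes after Grimme, 1 atm) at ωB97M-V/def2-TZVP on geometries from B3LYP-D3(BJ)/def2-SVP in the gas phase, with each barrier counted from the separated molecules, wherever nothing else is named. I start with the electronic ledger of the saddle point: the 24.8 kcal/mol of electronic energy to distort partner A, the 6.8 kcal/mol of electronic energy to distort partner B and the electronic interaction energy of -24.9 kcal/mol between them add up to the barrier of 6.7 kcal/mol in electronic energy above the separated molecules at B3LYP-D3(BJ)/def2-SVP in the gas phase. I commit to the free energy as the height I judge. The climb comes out as a 31.1 kcal/mol barrier at ωB97M-V/def2-TZVP//B3LYP-D3(BJ)/def2-SVP in the gas phase, in free energy (low modes after Grimme, 1 atm), above the separated molecules. The blind forecast of 24.0 kcal/mol for the barrier in free energy (low modes after Grimme, 1 atm) above the separated molecules at ωB97M-V/def2-TZVP//B3LYP-D3(BJ)/def2-SVP in the gas phase was 7.1 kcal/mol too low. The whole step ends at a -44.0 kcal/mol reaction energy at ωB97M-V/def2-TZVP//B3LYP-D3(BJ)/def2-SVP in the gas phase, in free energy (low modes after Grimme, 1 atm), between the separate, relaxed molecules of the two sides.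

Now the geometry. The saddle point carries a single imaginary frequency of 397i cm-1. I take one new bond on its own: the optimised structure has N9-C1 at 2.29 Å at the transition state. The forecast of 2.32 Å for N9-C1 was 0.03 Å too long, which counts as a hit. The other new bond shows N7-C4 at 2.02 Å. The forecast of 2.12 Å for N7-C4 was 0.10 Å too long, which counts as a hit. Where do these two bonds end up? The product end of the path has N9-C1 at 1.37 Å at the product end of the path and N7-C4 at 1.37 Å.

I pin down the terms for the remaining question: charges are IAO charges and bond orders are Wiberg bond orders in the IAO basis, at B3LYP-D3(BJ)/def2-SVP. How far have the bonds come at the saddle point? The forming bonds carry a bond order of 0.23 for N9-C1 at the transition state and a bond order of 0.39 for N7-C4. Within the partners stand a bond order of 2.10 for N2-N7 and a bond order of 2.48 for C1-C4. N9-C1 has made 18% of its change in bond order, and N7-C4 has made 29% of its change in bond order. On average the two forming bonds stand at 24% of their change in bond order. The blind forecast that the transition state would be early holds: the saddle point is early.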